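Methyl groups sit on all three nitrogens of the left-hand molecule in `C/[N:8]=[N+:7](\C)[N-:5]C.[CH2:2]=[CH2:1]>>C[N:8]1[N:7](C)[N:5](C)[CH2:1][CH2:2]1`, and hydrogens alone sit on the two carbons of the other.

As drawn, from left to right, this step is a 1,3-dipolar cycloaddition of an azimine to an alkene.

The azimine `C/[N:8]=[N+:7](\C)[N-:5]C` is an open chain of three nitrogens, N8, N7 and N5, with a double bond between N8 and N7 and a single bond between N7 and N5. It has a formal positive charge on the central N7 and a formal negative charge on the terminal N5. Its partner `[CH2:2]=[CH2:1]` is ethene, with the methylene carbons C1 and C2 joined by a double bond. The right-hand side holds one molecule, `C[N:8]1[CH2:2][CH2:1][N:5](C)[N:7]1C`, a saturated ring of five atoms: three nitrogens bonded in a chain and two carbons, with no formal charge on any atom. The new bonds on the product side are N8-C2 and N5-C1. No drawn bond is gone outright. N8-N7 drops to a single bond, and C2-C1 drops to a single bond.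

The geometries come from B3LYP-D3(BJ)/def2-SVP and stay the same at both levels; electronic energies in the gas phase are used throughout; each reaction energy is taken between the separate, relaxed molecules of the two sides. The reaction energy of this step is -32.4 kcal/mol at B3LYP-D3(BJ)/def2-SVP, -25.0 kcal/mol at B3LYP-D3(BJ)/def2-TZVP; the shift is +7.4 kcal/mol. In this class, with 232 steps counted, shifts run from +8.5 kcal/mol to +11.5 kcal/mol in eight cases of ten, with a median of +10.0 kcal/mol; among those counted, this step lies under that span. For a further step of this class, the estimate of the reaction energy at B3LYP-D3(BJ)/def2-TZVP is the value at B3LYP-D3(BJ)/def2-SVP plus 10.0 kcal/mol, give or take 1.5 kcal/mol, that span's farthest reach from its median; such a margin covers the move from one level to the other and says nothing of the error left at the second. On this step: -32.4 kcal/mol plus 10.0 kcal/mol gives -22.4 kcal/mol; at B3LYP-D3(BJ)/def2-TZVP the calculation gives -25.0 kcal/mol, 2.6 kcal/mol away, outside the margin.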